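Start with the drawing. In the ring of `COC(=O)[c:5]1[cH:7][cH:3][cH:6]oc1=O`, C5 carries the ester group and sits next to the lactone carbonyl carbon, while C6 is bonded to the ring oxygen. C7 and C3 lie between C5 and C6 around the ring. In `[CH2:8]=[CH:4]C=O`, C4 carries the aldehyde group and C8 is a methylene end. The step as drawn is `COC(=O)[c:5]1c(=O)o[cH:6][cH:3][cH:7]1.O=C[CH:4]=[CH2:8]>>COC(=O)[C@:5]12C(=O)O[C@H:6]([CH:3]=[CH:7]1)[CH2:8][C@@H:4]2C=O`. The step drawn here, read from left to right, is a Diels-Alder reaction of a 2-pyrone with an alkene. The new bonds are C5-C4 and C6-C8. The lactone carbonyl and the ring oxygen remain as a bridge between C5 and C6, and the drawn product has a double bond between C3 and C7, while C4-C8, C3-C6 and C5-C7 drop to single bonds.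

The forecaster mistakenly reasoned that the ring oxygen would push electron density onto C6; in fact that donation goes to C3 and C5, and C6 is the electron-poor end of the diene. It expected the aldehyde to pull density out of C8. The forecaster concluded that C6-C8 should therefore form first. It argued that C5-C4 would close later because it joins two substituted carbons with what the forecaster took to be a weaker polar match. The forecaster expected both bonds to form in one passage over a single saddle, with no intermediate on the way. It reasoned that the diene would give up its stabilisation gradually, so the transition state should sit midway between the complex and the adduct. The forecaster judged the two partners moderately activated and based its barrier estimate on that pairing.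

The setting, unless another is named: electronic energy, B3LYP-D3(BJ)/def2-SVP, the gas phase, with a barrier measured from the complex of the two partners. The bond orders are of Wiberg's kind, in the IAO basis.

Now watch C5-C4 and C6-C8 along the path. Once 4% of the stretch of the path in which the bonds change lies behind, the electronic energy at B3LYP-D3(BJ)/def2-SVP in the gas phase has come to 6.4 kcal/mol above the complex of the two partners; C5-C4 measures 2.78 Å (bond order 0.04), C6-C8 measures 2.53 Å (0.08).

Where does the transition state lie? The transition state comes at 39% of the stretch of the path in which the bonds change. The climb to it comes out as a 19.4 kcal/mol barrier in electronic energy above the complex of the two partners at ωB97M-V/def2-TZVP//B3LYP-D3(BJ)/def2-SVP in the gas phase. The path itself has a 16.4 kcal/mol barrier in electronic energy above the complex of the two partners at B3LYP-D3(BJ)/def2-SVP in the gas phase. The blind forecast of 20.0 kcal/mol for the barrier in electronic energy above the complex of the two partners at B3LYP-D3(BJ)/def2-SVP in the gas phase came out 3.6 kcal/mol too high. The blind forecast that the transition state would be central does not hold: the two forming bonds have made 37% of their change in bond order at the transition state, on average: by that measure (under 40% early, over 60% late) it is early; where it lies on the way, in per cent of the stretch, is another measure. The blind forecast that the path would run in one stage holds: the path has a single stage.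

Do C5-C4 and C6-C8 change together or one after the other? The forecast that C6-C8 would change before C5-C4 along the path holds: along the path C6-C8 changes before C5-C4. C6-C8 reaches half of its change at 39% of the stretch of the path in which the bonds change, and C5-C4 reaches half of its change at 61% of that stretch.

Look again at C5-C4 and C6-C8 on the far side of the saddle. Once 48% of the stretch of the path in which the bonds change lies behind, the electronic energy at B3LYP-D3(BJ)/def2-SVP in the gas phase has come to 14.6 kcal/mol above the complex of the two partners; C5-C4 measures 2.43 Å (bond order 0.32), C6-C8 measures 1.84 Å (0.67).

At 48% of that stretch the path is not yet at its end: the energy there lies 33.0 kcal/mol above the minimum at the product end of the path. For the whole step the calculation finds a reaction energy that comes to -18.4 kcal/mol in electronic energy between the minima at the two ends of the path at B3LYP-D3(BJ)/def2-SVP in the gas phase. For steps of this kind the more reliable ωB97M-V/def2-TZVP puts the reaction energy about 7 kcal/mol lower than B3LYP-D3(BJ)/def2-SVP does, which would make it about -25 kcal/mol for this step.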